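What happens to the bonds in the step `O[C:4](O)=[O:7].C=[CH:5][O:3]N>>C=[CH:5][O:7][C:4](O)(O)[O:3]N`, where along the path does the transition state lie, and how high is the barrier?

In `[O:7]=[C:4](O)O` the carbon C4 carries two hydroxyl groups and a double bond to O7. In `C=[CH:5][O:3]N` the carbon C5 is the inner carbon of a vinyl group, with a methylene end on one side and O3 on the other, and O3 carries the amino group. O7 has no neighbour except C4. Comparing the two sides of the drawing, C4-O3 and O7-C5 form, C5-O3 breaks and C4-O7 drops to a single bond. In `C=[CH:5][O:7][C:4](O)(O)[O:3]N` the carbon C4 holds four oxygens: two hydroxyl groups, O7 and O3. The vinyl group now stands on O7, and the amino group stays on O3. C5 keeps its double bond to the methylene end on both sides of the reaction. At the transition state the reacting atoms C4, O3, C5 and O7 form a ring of four atoms.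

From these structures the forecaster reasoned that such a ring would be poorly aligned for orbital overlap. It expected a barrier beyond what a simple addition to a carbonyl group costs. The forecaster mistook O3 for the most nucleophilic atom present, though the amino nitrogen is more nucleophilic, and judged that C4 would be strongly electrophilic. On that view, the path should begin with O3 reaching toward C4 and pushing electron density onto O7, much as in a tetrahedral addition. The forecaster thought that this first phase would be relatively easy. The hard part should come afterward, at the C5-O3 bond to a vinyl carbon. The forecaster argued that C5 would not be naturally electrophilic and that O7 could bond to it only once C5-O3 had loosened. Because this costly motion would come after the approach of O3 to C4, the transition state should sit late. The path should run in two stages: addition first, then the bond swap at C5.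

Now to the calculation. Barriers are counted from the complex of the two partners; unless something else is named they are given in electronic energy, in the gas phase, at B3LYP-D3(BJ)/def2-SVP. In what follows, by bond order is meant the Wiberg bond order in the IAO basis. The things to look at in the molecule are the two new contacts and the C5-O3 bond that has to go. At 1% of the stretch of the path in which the bonds change the electronic energy at B3LYP-D3(BJ)/def2-SVP in the gas phase is 16.6 kcal/mol above the complex of the two partners, with C4-O3 at 2.27 Å (bond order 0.04), O7-C5 at 2.47 Å (0.02), C5-O3 at 1.38 Å (1.01).

Next comes the top of the climb. How high is it? The calculation finds a 72.2 kcal/mol barrier in electronic energy above the complex of the two partners at B3LYP-D3(BJ)/def2-SVP in the gas phase. Beside it stands a 71.1 kcal/mol barrier in electronic energy above the complex of the two partners at ωB97M-V/def2-TZVP//B3LYP-D3(BJ)/def2-SVP in the gas phase. On the height, the blind forecast of 45.0 kcal/mol for the barrier in electronic energy above the complex of the two partners at B3LYP-D3(BJ)/def2-SVP in the gas phase was 27.2 kcal/mol too low.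

Where on the path does this top lie? The transition state lies at 61% of the stretch of the path in which the bonds change. The blind forecast that the transition state would be late does not hold: judged by how far the bond changes have come, the transition state is central.

Do the bonds change together or one after the other? Three marks along the stretch speak to this question. C4-O3 reaches half of its change at 55% of the stretch of the path in which the bonds change; O7-C5 reaches half of its change at 63% of that stretch; C5-O3 reaches half of its change at 60% of that stretch. The blind forecast that C4-O3 would change before C5-O3 along the path stays open: the calculation does not settle it. The shape of the path: the forecast that the path would run in two stages does not hold: the path has a single stage.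

Past the saddle point there is one further place to look at, with the same three bonds in view. At 75% of the stretch of the path in which the bonds change the electronic energy at B3LYP-D3(BJ)/def2-SVP in the gas phase is 64.3 kcal/mol above the complex of the two partners, with C4-O3 at 1.58 Å (bond order 0.68), O7-C5 at 1.63 Å (0.74), C5-O3 at 1.86 Å (0.29). At 75% of that stretch the path is not yet at its end: the energy there lies 51.6 kcal/mol above the minimum at the product end of the path. The step has a reaction energy in electronic energy between the minima at the two ends of the path at B3LYP-D3(BJ)/def2-SVP in the gas phase that comes to 12.7 kcal/mol.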